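In `[CH:2]#[N+:1][S-:7].N#CC[C:9]1=[CH:6]CCCC1>>N#CC[C@:9]12CCCC[C@H:6]1[CH:2]=[N:1][S:7]2`, the bonds to be made are C2-C6 and S7-C9, and no bond comes apart altogether: C2-N1 drops to a double bond and C6-C9 drops to a single bond. As drawn, from left to right, this step is a 1,3-dipolar cycloaddition of a nitrile sulfide to an alkene. The nitrile sulfide `[CH:2]#[N+:1][S-:7]` is a chain of three heavy atoms, C2, N1 and S7. C2 carries one hydrogen and is joined to N1 by a triple bond. N1 carries the formal positive charge and has a single bond to S7. S7 carries the formal negative charge and has no other neighbour. The two ends of this chain, C2 and S7, are the atoms that react, with N1 between them. The alkene `N#CC[C:9]1=[CH:6]CCCC1` is a six-membered carbon ring with one double bond, C6-C9, and four methylene groups make up the rest of the ring. C6 carries one hydrogen. C9 carries no hydrogen; its substituent is a side chain, a methylene group bearing a cyano group. That cyano group is drawn unchanged on both sides of the reaction. The pairing as drawn joins C2 to C6, the ring carbon with the hydrogen, and S7 to C9, the ring carbon with the side chain. The product `N#CC[C@:9]12CCCC[C@H:6]1[CH:2]=[N:1][S:7]2` has a new ring of five atoms, C2, N1, S7, C9 and C6, fused to the old six-membered ring along C6-C9. It has no formal charges. C2 now bears its hydrogen and a double bond to N1, S7 links N1 to C9, and C6 and C9 are both drawn as defined stereocentres. B3LYP-D3(BJ)/def2-SVP for energies, geometries and harmonic frequencies alike, ideal gases at 298.15 K and 1 atm each; in this class two molecules meet at the saddle point, and barriers count from the separated molecules. The Gibbs free energy of activation is the electronic barrier plus the changes in zero-point energy and thermal enthalpy, plus the entropy term, which is minus the temperature times the change in entropy. This reaction's barrier: 6.8 kcal/mol in electronic energy, 19.0 kcal/mol in free energy; the correction is +12.2 kcal/mol. The entropy term alone comes to +11.6 kcal/mol: at the saddle point two molecules move as one unit, and free motion has turned into vibration. Over 491 counted reactions of the class: a median of +13.3 kcal/mol, +12.2 kcal/mol to +14.8 kcal/mol for four in five; here it lies at the lower end of that range. A margin of 1.5 kcal/mol around the electronic barrier plus 13.3 kcal/mol took in at least four in five of these reactions: keep it for a further reaction. Here: 20.1 kcal/mol by the sum, 19.0 kcal/mol by the calculation: 1.1 kcal/mol apart, inside the margin.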